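I start with what sits on the reacting atoms in `[C@@H]12N([C:2](=[O:1])[O:9][C:4]([CH3:8])(C)C)C[C@@H](N(c3c(F)c4n(cc(c(=O)c4cc3F)C(=O)O)-c3ccc(cc3F)F)C1)C2>>[CH2:8]=[C:4](C)C.c1c(cc(c(-n2c3c(c(c(cc3c(c(c2)C(=O)O)=O)F)N2C[C@@H]3C[C@H]2CN3[C:2](=[O:9])[OH:1])F)c1)F)F`. C4 carries two methyl groups, the methyl carbon C8, and O9. C8 bears H8. O9 joins C4 to C2. C2 carries the double-bonded O1 and a nitrogen of the bridged bicyclic diamine.

Now I list what must change. O1-H8 forms. C4-O9 breaks. C8-H8 breaks. In the product, C4-C8 is a double bond, O9-C2 is a double bond, and C2-O1 is a single bond. The reaction is a loss of isobutene from a tert-butyl carbamate.

What would one expect from these structures? The forecaster reasoned that C4 would carry positive charge well. It reasoned that the carbon-oxygen bond would stretch well ahead of the hydrogen transfer. It pictured the saddle point as a tert-butyl cation paired with a carbamate anion. H8 should sit somewhat closer to C8 than to O1 at the saddle point. The forecaster argued that the nitrogen lone pair would feed the carbonyl and make O1 more basic. That should ease the barrier slightly. The forecaster judged that the remote fluoroquinolone core would do little. It thought the gas phase would give the separated charge no stabilisation.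

I commit to the geometry now. The reactant has C4-O9 of length 1.46 Å at the start of the path and C8-H8 measuring 1.09 Å in the path's first minimum. The saddle point shows 1.37 Å for O1-H8 and 2.13 Å for C4-O9 and 1.27 Å for C8-H8. In the product I find O1-H8 measuring 0.98 Å at the product end of the path. The blind guess of 1.37 Å for O1-H8 in the transition structure proved right to the printed digit. The guess of 1.27 Å for C8-H8 proved right to the printed digit.

Next I want the bond orders. Wiberg bond orders are those of GFN2-xTB. The two bonds that break show a bond order of 0.24 for C4-O9 in the transition structure and a bond order of 0.53 for C8-H8. The bond that forms shows a bond order of 0.30 for O1-H8. Around C2 and C4 I see a bond order of 1.34 for C2-O1, a bond order of 1.40 for O9-C2 and a bond order of 1.36 for C4-C8.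

Now the energy. The zero is the minimum at the start of the path, in gas-phase free energy (1 atm, 298 K, Grimme's treatment of low modes). Behind both geometries and energies stands a neural network potential, OrbMol v2. The potential approximates ωB97M-V/def2-TZVPD. Electronic energies were corrected by a small network trained on similar steps at the potential's target DFT level. The step costs a barrier of 36.9 kcal/mol. The blind forecast of 35.5 kcal/mol for the barrier proved 1.4 kcal/mol too low. The barrier is that of a single initial conformer.

One question remains: where do the products lie? The step carries a 7.6 kcal/mol reaction energy, from one end of the path to the other, with the products together as one complex. The correction enters the electronic energy only, and the thermal terms are the potential's own.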